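Picture the forecaster's first thought on seeing `C[C:2](=O)[CH:6](N)[C:8](N)=[O:5]` beside `C[C:2](=O)[O:5]/[C:8](N)=[CH:6]\N`: the forecaster reasoned that an acetyl group walks from carbon to oxygen. You can read the bookkeeping off the drawings yourself. C2-C6 breaks, C2-O5 forms, and no proton moves. The amide carbon C8 sits between C6 and O5, so the reacting atoms C2, C6, C8 and O5 make a ring of four atoms.

How high did the forecaster think the hill would be? The forecaster argued that a four-centre arrangement should be costly. It reasoned that the migrating atom, being a carbonyl carbon, could be attacked by O5 in an addition-like way. The forecaster thought the amino group on C6 would help C6 depart with its electrons, and it thought the amino group on C8 would push density onto O5. The forecaster concluded that these groups should pull the barrier down from what a bare acyl shift would cost.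

And the geometry? The forecaster assumed that bond making and bond breaking would be coupled and that the overall energy change would be limited. It reasoned that the saddle point should therefore lie midway along the path. The forecaster expected the breaking bond to be stretched and the forming contact to be the tighter of the two, since it thought oxygen would attack a carbonyl carbon readily.

Now follow the calculation, starting with the geometry. Where does the bond to be broken begin? The optimised structure has C2-C6 measuring 1.54 Å at the reactant end of the path. At the saddle point you meet C2-C6 measuring 2.38 Å at the transition state. On this distance, the forecast of 2.05 Å for C2-C6 came out 0.33 Å too short. Turn next to the oxygen side, where the saddle point shows C2-O5 measuring 1.94 Å. The forecast of 1.95 Å for C2-O5 came out 0.01 Å too long, which counts as a hit. That contact ends as C2-O5 measuring 1.35 Å at the product end of the path.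

How far have the bonds come? A convention is needed for that: by bond order is meant the Wiberg bond order in the IAO basis, by charge the IAO charge, at B3LYP-D3(BJ)/def2-SVP. For the breaking bond, C2-C6 has covered 76% of the way to its product bond order at the transition state. For the forming bond, C2-O5 has covered 29% of the way to its product bond order. As for the sequence, along the path C2-O5 lags behind C2-C6. Averaging over both, the two forming and breaking bonds have made 53% of their change in bond order on average at the transition state. As to where the saddle point lies, the blind forecast that the transition state would be central holds: this is a central transition state.

What remains is the height of the hill, and you need to know how energies are quoted: barriers are counted from the minimum at the reactant end of the path; unless something else is named they are given in electronic energy, in the gas phase, at ωB97M-V/def2-TZVP//B3LYP-D3(BJ)/def2-SVP. For the product side the computed path ends with a 19.9 kcal/mol reaction energy in electronic energy between the minima at the two ends of the path at ωB97M-V/def2-TZVP//B3LYP-D3(BJ)/def2-SVP in the gas phase. The climb itself comes out as a 65.0 kcal/mol barrier in electronic energy above the minimum at the reactant end of the path at ωB97M-V/def2-TZVP//B3LYP-D3(BJ)/def2-SVP in the gas phase. Here the blind forecast of 37.0 kcal/mol for the barrier in electronic energy above the minimum at the reactant end of the path at ωB97M-V/def2-TZVP//B3LYP-D3(BJ)/def2-SVP in the gas phase came out 28.0 kcal/mol too low.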